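The step as drawn is `COc1ccc([C:5]2=[CH:1][C@@H:2](C)[C:9](=O)[O:7][CH2:8]2)cc1>>COc1ccc([C:5](/[CH:1]=[CH:2]/C)=[CH2:8])cc1.O=[C:9]=[O:7]`. Read the left side first. Its six-membered ring runs through C5, C1, C2, C9, O7 and C8. C5 carries an aryl ring with a methoxy group at its para position, and it is also one end of the ring double bond. C2 carries a methyl group, and its neighbour C9 carries the carbonyl oxygen. O7 links C9 to C8, a methylene next to C5. Now compare the right side. Two ring bonds break, C2-C9 and C8-O7. C2-C1 rises to a double bond, and so does C5-C8, while C1-C5 drops to a single bond. O7-C9 rises to a double bond as C9 and O7 leave as carbon dioxide.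

As drawn, from left to right, this step is a retro-hetero-Diels-Alder loss of carbon dioxide from a 3,6-dihydro-2-pyranone to a diene.

The saddle point and the minima on both sides were optimised at B3LYP-D3(BJ)/def2-SVP, and each further level here is a single point on those geometries. How high does this saddle point lie, what separates the two sides, and how far do these numbers differ from level to level? Energies are given in electronic energy at B3LYP-D3(BJ)/def2-SVP in the gas phase, unless something else is named, and a barrier is counted from the reactant at its lowest located minimum.

The calculation gives a barrier of 39.5 kcal/mol in electronic energy above the reactant at its lowest located minimum at B3LYP-D3(BJ)/def2-SVP in the gas phase. For the two sides it has a reaction energy of 2.0 kcal/mol in electronic energy between the separate, relaxed molecules of the two sides at B3LYP-D3(BJ)/def2-SVP in the gas phase.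

What happens when the basis set stays and the dispersion term is left out? On those geometries the result is a barrier of 40.2 kcal/mol in electronic energy above the reactant at its lowest located minimum at B3LYP/def2-SVP//B3LYP-D3(BJ)/def2-SVP in the gas phase. Beside it stands a reaction energy of -2.6 kcal/mol in electronic energy between the separate, relaxed molecules of the two sides at B3LYP/def2-SVP//B3LYP-D3(BJ)/def2-SVP in the gas phase. In electronic energy in the gas phase, the change from B3LYP-D3(BJ)/def2-SVP to B3LYP/def2-SVP//B3LYP-D3(BJ)/def2-SVP moves the barrier, counted from the reactant at its lowest located minimum, by 0.7 kcal/mol, which counts as about the same.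

What of a change in basis set alone? With the dispersion term restored, the same geometries yield a barrier of 36.5 kcal/mol in electronic energy above the reactant at its lowest located minimum at B3LYP-D3(BJ)/def2-TZVP//B3LYP-D3(BJ)/def2-SVP in the gas phase. The two sides are separated by a reaction energy of -5.0 kcal/mol in electronic energy between the separate, relaxed molecules of the two sides at B3LYP-D3(BJ)/def2-TZVP//B3LYP-D3(BJ)/def2-SVP in the gas phase. In electronic energy in the gas phase, the change from B3LYP-D3(BJ)/def2-SVP to B3LYP-D3(BJ)/def2-TZVP//B3LYP-D3(BJ)/def2-SVP lowers the barrier, counted from the reactant at its lowest located minimum, by 3.0 kcal/mol.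

A different functional can now be placed on that same basis set, and the result on those geometries is a barrier of 44.9 kcal/mol in electronic energy above the reactant at its lowest located minimum at ωB97M-V/def2-TZVP//B3LYP-D3(BJ)/def2-SVP in the gas phase. The two sides come to a reaction energy of 1.0 kcal/mol in electronic energy between the separate, relaxed molecules of the two sides at ωB97M-V/def2-TZVP//B3LYP-D3(BJ)/def2-SVP in the gas phase. In electronic energy in the gas phase, the change from B3LYP-D3(BJ)/def2-SVP to ωB97M-V/def2-TZVP//B3LYP-D3(BJ)/def2-SVP raises the barrier, counted from the reactant at its lowest located minimum, by 5.4 kcal/mol.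

One level remains, and it differs from the geometry's own in both functional and basis set. On the same geometries it yields a barrier of 42.9 kcal/mol in electronic energy above the reactant at its lowest located minimum at ωB97X-D/6-311+G(d,p)//B3LYP-D3(BJ)/def2-SVP in the gas phase. For the two sides it has a reaction energy of -0.8 kcal/mol in electronic energy between the separate, relaxed molecules of the two sides at ωB97X-D/6-311+G(d,p)//B3LYP-D3(BJ)/def2-SVP in the gas phase. In electronic energy in the gas phase, the change from B3LYP-D3(BJ)/def2-SVP to ωB97X-D/6-311+G(d,p)//B3LYP-D3(BJ)/def2-SVP raises the barrier, counted from the reactant at its lowest located minimum, by 3.4 kcal/mol.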